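Question: for the step drawn below, with one set of optimised structures, what barrier and what reaction energy does each level of theory give, and by how much does each barrier differ from the value at the level of the optimisation?

Answer: the structures come first: `[cH:7]1[cH:10][n:3][n:4][cH:8][n:9]1.CO/[CH:2]=[CH:5]/C=O>>CO[C@H:2]1[C@@H:8]2[N:4]=[N:3][C@@H:10]([CH:7]=[N:9]2)[C@@H:5]1C=O`

The alkene `CO/[CH:2]=[CH:5]/C=O` carries a methoxy group on C2 and an aldehyde group on C5, and each of these two carbons also bears one hydrogen. The other molecule is a six-membered ring with three nitrogens, N3, N4 and N9. C8 bears one hydrogen and stands between N4 and N9. C10 bears one hydrogen and stands between N3 and C7.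

The drawn product joins C10 to C5 and C8 to C2, so C10-C5 and C8-C2 are the two bonds that form. C5-C2 drops to a single bond. Each of C10-N3, N4-C8, C7-C10 and C8-N9 drops to a single bond, and each of N3-N4 and C7-N9 rises to a double bond. In the product, C8 and C10 are bridgeheads linked by three bridges of two atoms each: N4 and N3, N9 and C7, C2 and C5.

The step drawn here, read from left to right, is a Diels-Alder reaction of an azine with an alkene or allene.

The saddle point and the minima on both sides were optimised at B3LYP-D3(BJ)/def2-SVP in gas phase, and every other level is a single point on those structures. How high is the barrier at the level of the optimisation? What do the other levels give on the same structures? Which reaction energy belongs to each level? In which direction, and by how much, does each barrier differ from the reference?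

Unless the sentence names something else, read every energy as electronic energy at B3LYP-D3(BJ)/def2-SVP in the gas phase and every barrier as measured from the separated molecules. On that footing the step has a barrier that comes to 24.8 kcal/mol in electronic energy above the separated molecules at B3LYP-D3(BJ)/def2-SVP in the gas phase. Among the other levels, the one that shares its basis set with the optimisation comes next, and the calculation finds a barrier that comes to 34.5 kcal/mol in electronic energy above the separated molecules at B3LYP/def2-SVP//B3LYP-D3(BJ)/def2-SVP in the gas phase. The following level has a barrier that comes to 24.2 kcal/mol in electronic energy above the separated molecules at M06-2X/6-31G(d)//B3LYP-D3(BJ)/def2-SVP in the gas phase. The last level has a barrier that comes to 25.7 kcal/mol in electronic energy above the separated molecules at M06-2X/6-311+G(d,p)//B3LYP-D3(BJ)/def2-SVP in the gas phase.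

Now the reaction energies, in the same order of levels. The level of the optimisation has a reaction energy that comes to -2.1 kcal/mol in electronic energy between the separate, relaxed molecules of the two sides at B3LYP-D3(BJ)/def2-SVP in the gas phase. The next single point gives a reaction energy that comes to 6.7 kcal/mol in electronic energy between the separate, relaxed molecules of the two sides at B3LYP/def2-SVP//B3LYP-D3(BJ)/def2-SVP in the gas phase. The two remaining levels give a reaction energy that comes to -9.2 kcal/mol in electronic energy between the separate, relaxed molecules of the two sides at M06-2X/6-31G(d)//B3LYP-D3(BJ)/def2-SVP in the gas phase, and a reaction energy that comes to -6.9 kcal/mol in electronic energy between the separate, relaxed molecules of the two sides at M06-2X/6-311+G(d,p)//B3LYP-D3(BJ)/def2-SVP in the gas phase.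

That leaves the barriers set against the reference, level by level. With B3LYP-D3(BJ)/def2-SVP as the reference, B3LYP/def2-SVP//B3LYP-D3(BJ)/def2-SVP gives a barrier, counted from the separated molecules, that is 9.7 kcal/mol higher, in electronic energy in the gas phase. For the next level, with B3LYP-D3(BJ)/def2-SVP as the reference, M06-2X/6-31G(d)//B3LYP-D3(BJ)/def2-SVP moves the barrier, counted from the separated molecules, by no more than 0.6 kcal/mol, in electronic energy in the gas phase: the two values count as about the same. For the last level, with B3LYP-D3(BJ)/def2-SVP as the reference, M06-2X/6-311+G(d,p)//B3LYP-D3(BJ)/def2-SVP moves the barrier, counted from the separated molecules, by no more than 0.9 kcal/mol, in electronic energy in the gas phase: the two values count as about the same.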